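In `C[B:5](C)[CH2:4][C:1](CC#N)=[O:8]>>C[B:5](C)[O:8][C:1](CC#N)=[CH2:4]` one bond has to be made, B5-O8, and one has to be broken, B5-C4. The step drawn here, read from left to right, is a 1,3-shift of boron from carbon to oxygen in an alpha-boryl ketone. The reactant, `C[B:5](C)[CH2:4][C:1](=[O:8])CC#N`, is a neutral open chain with no ring and no formal charge on any atom. Its boron atom B5 bears three carbon substituents: two methyl groups and the methylene carbon C4. As drawn, B5 is three-coordinate. C4 carries two hydrogens and links B5 to the carbonyl carbon C1. C1 has three neighbours: C4, the carbonyl oxygen O8, to which it is joined by a double bond, and a cyanomethyl group, which is a methylene carbon carrying the cyano group. In the reactant, O8 is bonded to C1 alone. Two further bonds change in the same step. C4-C1 rises to a double bond, and C1-O8 drops to a single bond. The product, `[CH2:4]=[C:1](CC#N)[O:8][B:5](C)C`, is again a neutral open chain. What is new in it is the B5-O8 bond and the double bond between C4 and C1. O8 now bridges C1 and B5, B5 bears O8 and the two methyl groups, and C4 is a methylene end that carries two hydrogens and is bonded to C1 alone. C1 now bears O8 by a single bond and keeps its cyanomethyl group. The cyano group and its neighbouring methylene carbon are drawn alike on both sides.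
Barriers from the reactant at its lowest located minimum, in electronic energy, in the gas phase, on geometries optimised at B3LYP-D3(BJ)/def2-SVP. At B3LYP/def2-SVP this step's barrier is 13.3 kcal/mol, at B3LYP-D3(BJ)/def2-SVP 14.9 kcal/mol: a move by +1.6 kcal/mol. In its class, 59 steps computed alike, the same change comes to +0.9 kcal/mol in the median and to between 0.0 kcal/mol and +1.6 kcal/mol in eight of ten: this step lies at the upper edge of that span. In eight of ten or more of these steps the class's median, added to the barrier at B3LYP/def2-SVP, gave the barrier at B3LYP-D3(BJ)/def2-SVP to within 0.9 kcal/mol: on a next step of the class computed alike allow for that much. This step's own sum, 14.2 kcal/mol, misses its barrier at B3LYP-D3(BJ)/def2-SVP by 0.7 kcal/mol: within the allowance; without the median added the miss is 1.6 kcal/mol; this step is itself among the 59 steps counted.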